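`COC(=O)[CH2:1][CH2:6][Se@@:2](C)=[O:3]`

An ester group sits on C1 and a methyl group sits on Se2 in the reaction as drawn, `COC(=O)[CH2:1][CH2:6][Se@@:2](C)=[O:3]>>COC(=O)[CH:1]=[CH2:6].C[Se:2][OH:3]`. As drawn, from left to right, this step is a selenoxide syn elimination.

What does each reacting atom bear in the reactant, `COC(=O)[CH2:1][CH2:6][Se@@:2](C)=[O:3]`? C1 is a methylene carbon bonded to the carbonyl carbon of a methyl ester group, and H1 is one of its two hydrogens. C6 is another methylene carbon, joined by single bonds to C1 and to Se2. Se2 bears the methyl group, is drawn with a double bond to O3, and has a defined configuration in the drawing. The ester group and the methyl group on selenium stand beside the reacting atoms and keep all their own bonds.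

Which atoms take part? Five bonds change, all among C1, C6, Se2, O3 and H1. One reactant molecule gives two product molecules.

What happens on the carbon side? The H1-C1 bond breaks and the C6-Se2 bond breaks. C1-C6 rises to a double bond, and this gives the unsaturated ester `[CH2:6]=[CH:1]C(=O)OC`. In it, C1 bears the ester group and one hydrogen, and C6 is a terminal methylene carbon with two hydrogens.

What happens on the selenium side? The H1-O3 bond forms, and Se2-O3 drops to a single bond. This gives `C[Se:2][OH:3]`, in which O3 is a hydroxyl oxygen bearing the former H1, and Se2 bears the methyl group and O3.

What shape do the reacting atoms take at the saddle point? There, C1, C6, Se2, O3 and H1 form a ring of five atoms.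

In this class one molecule passes through the saddle point; level, geometries and harmonic frequencies: B3LYP-D3(BJ)/def2-SVP, gas phase; both barriers count from the reactant at its lowest located minimum. Zero-point energy is what a molecule's vibrations keep at absolute zero; a barrier takes in its change from starting point to saddle point. The barrier goes from 14.9 kcal/mol in electronic energy to 11.6 kcal/mol with zero-point energy: by -3.3 kcal/mol. Over 69 counted reactions of the class: a median of -3.6 kcal/mol, -3.9 kcal/mol to -3.3 kcal/mol for four in five. Taking 3.6 kcal/mol off the electronic barrier of each of these reactions gave the one with zero-point energy to within 0.3 kcal/mol in at least four cases in five: the margin to keep. For this reaction the median correction gives 11.3 kcal/mol, the computed barrier 11.6 kcal/mol: a gap of 0.3 kcal/mol, inside the margin.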